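Two bonds have to be made in `COC[N:2]=[N+:5]=[N-:4].C[C:6]#[C:1]c1ccoc1>>COC[n:2]1[n:5][n:4][c:6](C)[c:1]1-c1ccoc1`: N2-C1 and N4-C6, and no bond breaks as drawn. The azide `COC[N:2]=[N+:5]=[N-:4]` offers the chain N2, N5, N4, with the methoxymethyl group on N2, a formal positive charge on N5 and a formal negative charge on N4. The alkyne `C[C:6]#[C:1]c1ccoc1` offers C1, which carries the furan ring, and C6, which carries the methyl group. The five-membered ring of the product holds three nitrogen atoms and two carbon atoms; C1-C6, drawn triple in the alkyne, is one of its bonds.

The step drawn here, read from left to right, is a 1,3-dipolar cycloaddition of an azide to an alkyne.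

At the saddle point the reacting atoms form a ring of five atoms. That saddle point and the minima on both sides were optimised at B3LYP-D3(BJ)/def2-SVP; every other level named below is a single point on those geometries. How high is the barrier at the level of the geometry? What does each other level give for this one saddle point, and by how much does each number differ from the first?

Unless something else is named, an energy here is an electronic energy at B3LYP-D3(BJ)/def2-SVP in the gas phase and a barrier is counted from the separated molecules. The starting point of the series is a barrier that comes to 14.4 kcal/mol above the separated molecules, in electronic energy at B3LYP-D3(BJ)/def2-SVP in the gas phase. The first single point yields a barrier that comes to 23.3 kcal/mol above the separated molecules, in electronic energy at B3LYP/def2-SVP//B3LYP-D3(BJ)/def2-SVP in the gas phase. A second one, with another basis set, yields a barrier that comes to 18.4 kcal/mol above the separated molecules, in electronic energy at B3LYP-D3(BJ)/def2-TZVP//B3LYP-D3(BJ)/def2-SVP in the gas phase. Another functional then enters with a barrier that comes to 17.8 kcal/mol above the separated molecules, in electronic energy at M06-2X/6-31G(d)//B3LYP-D3(BJ)/def2-SVP in the gas phase. Its second basis set brings a barrier that comes to 19.3 kcal/mol above the separated molecules, in electronic energy at M06-2X/6-311+G(d,p)//B3LYP-D3(BJ)/def2-SVP in the gas phase. The series closes with a barrier that comes to 19.8 kcal/mol above the separated molecules, in electronic energy at ωB97M-V/def2-TZVP//B3LYP-D3(BJ)/def2-SVP in the gas phase.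

Now the reaction energies, in the same order of levels. The level of the geometry assigns the step a reaction energy of -74.9 kcal/mol between the separate, relaxed molecules of the two sides, in electronic energy at B3LYP-D3(BJ)/def2-SVP in the gas phase. The first single point assigns it a reaction energy of -66.0 kcal/mol between the separate, relaxed molecules of the two sides, in electronic energy at B3LYP/def2-SVP//B3LYP-D3(BJ)/def2-SVP in the gas phase, and the second a reaction energy of -65.8 kcal/mol between the separate, relaxed molecules of the two sides, in electronic energy at B3LYP-D3(BJ)/def2-TZVP//B3LYP-D3(BJ)/def2-SVP in the gas phase. The next pair of levels gives a reaction energy of -79.5 kcal/mol between the separate, relaxed molecules of the two sides, in electronic energy at M06-2X/6-31G(d)//B3LYP-D3(BJ)/def2-SVP in the gas phase and a reaction energy of -74.0 kcal/mol between the separate, relaxed molecules of the two sides, in electronic energy at M06-2X/6-311+G(d,p)//B3LYP-D3(BJ)/def2-SVP in the gas phase. The final level gives a reaction energy of -74.5 kcal/mol between the separate, relaxed molecules of the two sides, in electronic energy at ωB97M-V/def2-TZVP//B3LYP-D3(BJ)/def2-SVP in the gas phase.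

What remains is the difference between each barrier and the starting number, taken level by level. For the first single point, from B3LYP-D3(BJ)/def2-SVP to B3LYP/def2-SVP//B3LYP-D3(BJ)/def2-SVP the barrier, counted from the separated molecules, rises by 8.9 kcal/mol; both barriers are in electronic energy in the gas phase. For the second, from B3LYP-D3(BJ)/def2-SVP to B3LYP-D3(BJ)/def2-TZVP//B3LYP-D3(BJ)/def2-SVP the barrier, counted from the separated molecules, rises by 4.0 kcal/mol; both barriers are in electronic energy in the gas phase. For the third, from B3LYP-D3(BJ)/def2-SVP to M06-2X/6-31G(d)//B3LYP-D3(BJ)/def2-SVP the barrier, counted from the separated molecules, rises by 3.4 kcal/mol; both barriers are in electronic energy in the gas phase. For the fourth, from B3LYP-D3(BJ)/def2-SVP to M06-2X/6-311+G(d,p)//B3LYP-D3(BJ)/def2-SVP the barrier, counted from the separated molecules, rises by 4.9 kcal/mol; both barriers are in electronic energy in the gas phase. For the fifth, from B3LYP-D3(BJ)/def2-SVP to ωB97M-V/def2-TZVP//B3LYP-D3(BJ)/def2-SVP the barrier, counted from the separated molecules, rises by 5.4 kcal/mol; both barriers are in electronic energy in the gas phase.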